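`C/[N:9]=[N+:5](\C)[N-:8]C(=O)C(F)(F)F.CC(C)[C:6]#[CH:4]>>CC(C)[C:6]1=[CH:4][N:9](C)[N:5](C)[N:8]1C(=O)C(F)(F)F`

`C/[N:9]=[N+:5](\C)[N-:8]C(=O)C(F)(F)F.c1cc([C:6]#[CH:4])ccn1>>C[N:9]1[N:5](C)[N:8](C(=O)C(F)(F)F)[C:6](c2ccncc2)=[CH:4]1`

The two reactions shown share their class: either one, taken from left to right as drawn, is a 1,3-dipolar cycloaddition of an azimine to an alkyne.

The single change between the two structures is the group on C6: an isopropyl group in the isopropyl member, a 4-pyridyl group in the 4-pyridyl member. On both sides of each reaction this group sits directly on C6, one of the atoms whose bonds change. The left-hand side of each reaction holds two separate molecules. One is the azimine, the same in both members, a chain of the three nitrogen atoms N9, N5 and N8. N9 carries a methyl group and is joined by a double bond to N5, which carries a methyl group and a formal positive charge. N5 is joined by a single bond to N8, which carries a trifluoroacetyl group and a formal negative charge. The other molecule is the terminal alkyne, in which C4 carries a hydrogen atom. The right-hand side of each reaction is one molecule, a ring of five atoms in the sequence C6, C4, N9, N5, N8, with no formal charges. It has two bonds that the left-hand side lacks: N9-C4 and N8-C6. No connection between atoms is gone. N9-N5 drops to a single bond. C4-C6, a triple bond on the left-hand side, is a double bond on the right-hand side.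

Structures are not part of the comparison: reactants and products are those of B3LYP-D3(BJ)/def2-SVP, and so are the harmonic frequencies; both reaction energies are defined alike: the difference between the separate, relaxed molecules of the two sides, with the left-hand side subtracted; lower means further towards the negative; at 1.0 kcal/mol or less apart, two reaction energies are too close to call; only the kind of energy changes; level and medium stay B3LYP-D3(BJ)/def2-SVP and the gas phase; the conditions behind a free energy are an ideal gas at 1 atm for each molecule, and 298.15 K; both reactions join two molecules into one; the entropy lost with the free motion of two molecules enters only the free energy, with a plus sign.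

In electronic energy the reaction energy of the isopropyl member is -66.4 kcal/mol and that of the 4-pyridyl member -64.5 kcal/mol, so that the isopropyl member lies 1.9 kcal/mol lower.

The reaction energies in free energy are -47.1 kcal/mol (the isopropyl member) and -46.1 kcal/mol (the 4-pyridyl member); neither is named as the lower, since 1.0 kcal/mol is too close to call.

On paper, the 4-pyridyl member's reaction forwards and the isopropyl member's backwards add up to an exchange, whose energy is the 4-pyridyl member's reaction energy less the isopropyl member's.

From electronic energy to free energy, +19.3 kcal/mol is the shift of the isopropyl member's reaction energy and +18.4 kcal/mol that of the 4-pyridyl member's; the difference reads +1.9 kcal/mol in electronic energy and +1.0 kcal/mol in free energy and so changes by 0.9 kcal/mol.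

For this class the count runs over 570 pairs, which draw on 377 reactions: a reaction energy shifts by 17.1 kcal/mol in the median, a difference by 0.7 kcal/mol (sizes only); eight in ten differences change by 1.3 kcal/mol at most; ranking is possible in electronic energy for 447 pairs: in free energy the ranking comes out the same in 418, opposite in 1, too close to call in 28; that count includes this pair.

On a further pair from this class, estimate the difference in free energy by the one in electronic energy; eight times out of ten the two lie within 1.3 kcal/mol; of the 447 ranked pairs the ranking survives in 418; the 0.7 kcal/mol of a difference compares with 17.1 kcal/mol for a reaction energy on its own: at least double; the accuracy of the harmonic treatment is not what these counts test.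

The rule, applied to this pair, misses by 0.9 kcal/mol, within the 1.3 kcal/mol allowed; the isopropyl member lies lower in electronic energy, while in free energy no lower member can be named.

How often such an estimate holds was counted on some computed cases of the class; for further cases it may hold less often.

On the same geometries the more reliable ωB97M-V/def2-TZVP gives electronic reaction energies of -63.3 kcal/mol for the isopropyl member and -61.4 kcal/mol for the 4-pyridyl member.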